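What strikes you in this drawing, the way it struck the forecaster? `COC(=O)[C:4](C(=O)OC)([CH3:6])[O:3][CH:7]=[O:5]>>COC(=O)[C:4](C(=O)OC)=[CH2:6].[O:3]=[CH:7][OH:5]`. The forecaster thought at once of a concerted thermal elimination with no intermediate on the way.

Read the structures with me. C4 carries two ester groups, the methyl carbon C6 and the oxygen O3. O3 is bonded to C7, and C7 carries O5 as its carbonyl oxygen. On the right of the arrow C4-O3 has gone, H6 has left C6, and the new bond H6-O5 stands. C6-C4 rises to a double bond, O3-C7 rises to a double bond, and C7-O5 drops to a single bond. The two products are `[CH2:6]=[C:4](C(=O)OC)C(=O)OC`, with both ester groups still on C4, and `O=CO`. As drawn, from left to right, this step is an ester pyrolysis (syn elimination of an acid from a carboxylic or carbonic ester).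

How do you get from a drawing to numbers, with nothing else in hand? The forecaster reasoned that O5 would take H6 from C6 as C4-O3 stretched. To the forecaster the groups on C4 mattered most. It reasoned that the carbon-oxygen cleavage would run ahead of the hydrogen transfer, so that positive charge would build on C4. It argued that the two ester groups would work against that charge and would raise the barrier. It thought that the methyl hydrogen on C6 would get no special help. The forecaster expected formate to be a reasonably good leaving acid. The forecaster judged that the balance of these effects would fix its estimate of the barrier.

And the geometry? The forecaster pictured C4-O3 well stretched at the saddle point. It reasoned that this stretch would reflect the lead of that cleavage. It pictured H6 roughly midway between C6 and O5. It concluded that breaking and forming would both be well on their way and that the transition state would be central.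

Now you turn to the calculation. How high is the climb? The level is ωB97M-V/def2-TZVP//B3LYP-D3(BJ)/def2-SVP in the gas phase, the energies are given in electronic energy and a barrier is counted from the reactant at its lowest located minimum, unless something else is named. Compare the two sides of the drawing, and the calculation finds a 15.5 kcal/mol reaction energy in electronic energy between the separate, relaxed molecules of the two sides at ωB97M-V/def2-TZVP//B3LYP-D3(BJ)/def2-SVP in the gas phase. What about the surroundings? Going from the gas phase to the SMD (solvation model based on density) continuum model of acetonitrile at B3LYP-D3(BJ)/def2-SVP, in electronic energy, moves the barrier, counted from the reactant at its lowest located minimum, by 0.7 kcal/mol: the two values count as about the same. Going from the gas phase to the SMD (solvation model based on density) continuum model of toluene at B3LYP-D3(BJ)/def2-SVP, in electronic energy, moves the barrier, counted from the reactant at its lowest located minimum, by 0.4 kcal/mol: the two values count as about the same. Now the height of the barrier itself. The barrier in electronic energy above the reactant at its lowest located minimum in the gas phase, always with the saddle point and the minima on both sides as optimised at B3LYP-D3(BJ)/def2-SVP, comes to 48.4 kcal/mol at B3LYP-D3(BJ)/def2-SVP, 59.6 kcal/mol at M06-2X/6-31G(d), 56.9 kcal/mol at M06-2X/def2-TZVP, 50.6 kcal/mol at PBE0-D3(BJ)/def2-SVP and 54.6 kcal/mol at ωB97M-V/def2-TZVP. The blind forecast of 45.0 kcal/mol for the barrier in electronic energy above the reactant at its lowest located minimum at ωB97M-V/def2-TZVP//B3LYP-D3(BJ)/def2-SVP in the gas phase lies 9.6 kcal/mol under the calculated value.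

Next, the geometry of the saddle point, where the reacting atoms form a ring of six atoms. Take C4-O3, the bond that must break: you start from a C4-O3 distance of 1.44 Å at the reactant end of the path and arrive at a C4-O3 distance of 2.01 Å at the transition state. The forecast of 2.05 Å for C4-O3 is 0.04 Å longer than the calculated value and counts as a hit.

Where does the hydrogen stand? On the carbon side you start from an H6-C6 distance of 1.10 Å at the reactant end of the path and arrive at an H6-C6 distance of 1.29 Å at the transition state. On the oxygen side you find an H6-O5 distance of 1.33 Å, on the way to an H6-O5 distance of 1.00 Å at the product end of the path. The blind forecast of 1.30 Å for H6-O5 at the transition state is 0.03 Å shorter than the calculated value and counts as a hit.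

Lengths alone give you no common scale across different bonds, so you need a second measure. Here by bond order is meant the Wiberg bond order in the IAO basis, by charge the IAO charge, at B3LYP-D3(BJ)/def2-SVP. What do the three bonds next to the hydrogen and the oxygen show? The optimised structure has an H6-O5 bond order of 0.34 at the transition state, an H6-C6 bond order of 0.49 and a C4-O3 bond order of 0.35. The other bonds of the ring show a C6-C4 bond order of 1.34, an O3-C7 bond order of 1.44 and a C7-O5 bond order of 1.48.

How far has each bond come, then? H6-O5 has made 47% of its change in bond order, and H6-C6 has made 49% of its change in bond order. H6-C6 and H6-O5 are about equally far along at the transition state. For the heavy atoms, C4-O3 has made 62% of its change in bond order at the transition state. The three forming and breaking bonds have made 53% of their change in bond order on average. Along the path the bonds change in one stage. The blind forecast that the transition state would be central holds: the saddle point is central.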